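Take the reaction as drawn, `CC(C)C[CH2:4][C:3][O:9]C>>CC(C)C/[CH:4]=[CH:3]/[O:9]C`, and look at which groups sit on the named atoms. What does C3 carry? A methoxy group, attached through O9, and the neighbouring carbon C4, and those two bonds are all that is drawn on it: C3 has no hydrogen at all. What does C4 carry? C3, an isobutyl group and two hydrogens, one of which is named H4. As drawn, from left to right, this step is a 1,2-shift of hydrogen in a singlet carbene.

So you have the reactant, `C[O:9][C:3][CH2:4]CC(C)C`, with its carbene centre at C3, and you can ask which atoms the change touches. Where does the hydrogen go? H4 moves from C4 across to its neighbour C3. The H4-C4 bond breaks and the H4-C3 bond forms: one bond of each kind, and both of them to the same hydrogen. The second hydrogen on C4 stays where it is. What about the carbon-carbon link between the reacting atoms? C4-C3 is drawn as a single bond on the left, and in this step it rises to a double bond. And the groups around them? The methyl group on O9 and the isobutyl group on C4 take part in none of these changes, and O9 stays attached to C3 on both sides of the arrow.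

Now read the right side, `C[O:9]/[CH:3]=[CH:4]/CC(C)C`, an enol ether. New in it are the double bond C4-C3 and the H4-C3 bond: C3 now bears the former H4 and the methoxy group, and C4 bears its one remaining hydrogen and the isobutyl group.

Electronic energies in the gas phase, barriers from the reactant at its lowest located minimum; both levels on geometries from B3LYP-D3(BJ)/def2-SVP. This step's barrier reads 20.0 kcal/mol at B3LYP-D3(BJ)/def2-SVP and 21.2 kcal/mol at B3LYP-D3(BJ)/def2-TZVP, a move by +1.2 kcal/mol. Its class, 117 steps computed alike, has a median of +1.0 kcal/mol for that change, with eight of ten from +0.3 kcal/mol to +1.8 kcal/mol: this step lies inside that span. Add the class's median to a barrier at B3LYP-D3(BJ)/def2-SVP: in eight of ten or more of these steps the sum lay within 0.8 kcal/mol of the barrier at B3LYP-D3(BJ)/def2-TZVP; on a next step of the class allow for as much. For this step too the sum came within the allowance: 21.0 kcal/mol, 0.2 kcal/mol from its barrier at B3LYP-D3(BJ)/def2-TZVP; with nothing added the two barriers lie 1.2 kcal/mol apart; this step is one of the 117 steps counted.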